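`O=[C:6]=[CH:8]Cl.c1csc([CH:3]=[O:4])c1`

Look first at what sits on the reacting carbons. Chlorine and one hydrogen sit on C8, the end carbon of the ketene, and its neighbour C6 carries the ketene oxygen. On the aldehyde, C3 bears a thiophene ring and one hydrogen, and it is double-bonded to O4. The reaction as drawn is `O=[C:6]=[CH:8]Cl.c1csc([CH:3]=[O:4])c1>>O=[C:6]1[C@@H:8](Cl)[C@H:3](c2cccs2)[O:4]1`.

As drawn, from left to right, this step is a [2+2] cycloaddition of a ketene with a carbonyl compound to a beta-lactone.

C8-C3 forms and C6-O4 forms. C8-C6 drops to a single bond, and C3-O4 drops to a single bond. The product is a ring of four atoms, with the chlorine and the thiophene ring on neighbouring carbons.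

Before any calculation, the forecaster reasoned that a neutral oxygen lone pair would have to attack a neutral ketene while both partners distort heavily. The forecaster expected the height of the barrier to come from that distortion with no catalyst or polar medium to help. For the whole step, the forecaster reasoned that trading two pi bonds for two sigma bonds would pay. It argued that closing the small ring and losing the conjugation of the thiophene ring with the carbonyl would take back some of that gain.

How high is the climb? One saddle point can be quoted as several numbers, all correct, so the ground rules come next. Barriers are counted from the separated molecules; unless something else is named they are given in electronic energy, in the gas phase, at ωB97M-V/def2-TZVP//B3LYP-D3(BJ)/def2-SVP. On that count the calculation arrives at a 15.4 kcal/mol barrier in electronic energy above the separated molecules at ωB97M-V/def2-TZVP//B3LYP-D3(BJ)/def2-SVP in the gas phase. The blind forecast of 33.0 kcal/mol for the barrier in electronic energy above the separated molecules at ωB97M-V/def2-TZVP//B3LYP-D3(BJ)/def2-SVP in the gas phase was 17.6 kcal/mol too high.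

A chemist also has to decide where zero lies, and a second starting point is on offer. The same saddle point then shows a 20.0 kcal/mol barrier in electronic energy above the complex of the two partners at ωB97M-V/def2-TZVP//B3LYP-D3(BJ)/def2-SVP in the gas phase. Counted from the complex of the two partners the barrier in electronic energy at B3LYP-D3(BJ)/def2-SVP in the gas phase is 6.9 kcal/mol higher than counted from the separated molecules. Keep basis-set superposition in mind: with a double-zeta basis, partners that sit close use each other's basis functions, so the complex and the saddle point both come out a few kcal/mol too low relative to the separated molecules.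

Now keep the geometries and change only the method. On the geometries optimised at B3LYP-D3(BJ)/def2-SVP, the saddle point's and those of the minima on both sides, the barrier in electronic energy above the separated molecules in the gas phase comes to 8.5 kcal/mol at B3LYP-D3(BJ)/def2-SVP, 8.2 kcal/mol at B3LYP-D3(BJ)/6-31G(d), 15.2 kcal/mol at M06-2X/def2-TZVP, 8.2 kcal/mol at PBE0-D3(BJ)/def2-TZVP and 15.4 kcal/mol at ωB97M-V/def2-TZVP. Taking the switches one at a time, in electronic energy in the gas phase, the change from B3LYP-D3(BJ)/def2-SVP to M06-2X/def2-TZVP//B3LYP-D3(BJ)/def2-SVP raises the barrier, counted from the separated molecules, by 6.7 kcal/mol. In a second switch, in electronic energy in the gas phase, the change from B3LYP-D3(BJ)/def2-SVP to B3LYP-D3(BJ)/6-31G(d)//B3LYP-D3(BJ)/def2-SVP moves the barrier, counted from the separated molecules, by 0.3 kcal/mol, which counts as about the same. And in a third, in electronic energy in the gas phase, the change from B3LYP-D3(BJ)/def2-SVP to PBE0-D3(BJ)/def2-TZVP//B3LYP-D3(BJ)/def2-SVP moves the barrier, counted from the separated molecules, by 0.3 kcal/mol, which counts as about the same.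

Where does the step lead? The path closes with a reaction energy of -28.5 kcal/mol in electronic energy between the minima at the two ends of the path at ωB97M-V/def2-TZVP//B3LYP-D3(BJ)/def2-SVP in the gas phase. The second count of the same step comes to a reaction energy of -33.3 kcal/mol in electronic energy between the separate, relaxed molecules of the two sides at ωB97M-V/def2-TZVP//B3LYP-D3(BJ)/def2-SVP in the gas phase. On the energy of the whole step, the blind forecast of -21.0 kcal/mol for the reaction energy in electronic energy between the separate, relaxed molecules of the two sides at ωB97M-V/def2-TZVP//B3LYP-D3(BJ)/def2-SVP in the gas phase was 12.3 kcal/mol too high.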